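`CO[C:7](=[CH2:6])[CH2:4][O:9][C:8](C)=[S:3]`

Start with what hangs on the reacting atoms. C7 carries a methoxy group and a double bond to the methylene end C6. Its other neighbour, the methylene C4, carries O9, and O9 is joined to C8, which holds a methyl group and a double bond to the sulfur S3. So S3 and C6 stand at the two ends of one chain of six atoms. The reaction as drawn is `CO[C:7](=[CH2:6])[CH2:4][O:9][C:8](C)=[S:3]>>CO[C:7]([CH2:6][S:3][C:8](C)=[O:9])=[CH2:4]`. As drawn, from left to right, this step is a [3,3] rearrangement of an O-allylic thiono compound to the S-allylic thiolo compound, drawn as one step.

Reading the two sides against each other, S3-C6 forms and O9-C4 breaks. C8-O9 rises to a double bond, and so does C4-C7. S3-C8 drops to a single bond, and so does C7-C6. The methoxy group stays on C7 and the methyl group stays on C8. At the transition state the reacting atoms form a ring of six atoms, with a chair shape.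

The practical question is what it costs to get over that saddle point, and one saddle point can be quoted in several ways. How high is it in plain electronic energy? Where does it stand once vibrations and heat enter? How far does it move with the method, on the same geometries? And where does the step end?

Unless something else is named, barriers are counted from the reactant at its lowest located minimum and given in electronic energy, in the gas phase, at ωB97M-V/def2-TZVP//B3LYP-D3(BJ)/def2-SVP. On that convention the calculation gives a barrier of 38.6 kcal/mol in electronic energy above the reactant at its lowest located minimum at ωB97M-V/def2-TZVP//B3LYP-D3(BJ)/def2-SVP in the gas phase.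

That bare electronic figure is the starting point for the other kinds of energy. Zero-point energy is the energy of vibration that a molecule keeps even in its lowest vibrational state. With that term included, the step shows a barrier of 36.8 kcal/mol in electronic energy with zero-point energy above the reactant at its lowest located minimum at ωB97M-V/def2-TZVP//B3LYP-D3(BJ)/def2-SVP in the gas phase. Enthalpy comes next, with a barrier of 36.6 kcal/mol in enthalpy above the reactant at its lowest located minimum at ωB97M-V/def2-TZVP//B3LYP-D3(BJ)/def2-SVP in the gas phase. The free energy comes to a barrier of 37.8 kcal/mol in free energy (harmonic, 1 atm) above the reactant at its lowest located minimum at ωB97M-V/def2-TZVP//B3LYP-D3(BJ)/def2-SVP in the gas phase. Another treatment of the low modes brings a barrier of 37.4 kcal/mol in free energy (low modes after Grimme, 1 atm) above the reactant at its lowest located minimum at ωB97M-V/def2-TZVP//B3LYP-D3(BJ)/def2-SVP in the gas phase. With the standard state changed, the harmonic treatment gives a barrier of 37.8 kcal/mol in free energy (harmonic, 1 M) above the reactant at its lowest located minimum at ωB97M-V/def2-TZVP//B3LYP-D3(BJ)/def2-SVP in the gas phase. The Grimme treatment then gives a barrier of 37.4 kcal/mol in free energy (low modes after Grimme, 1 M) above the reactant at its lowest located minimum at ωB97M-V/def2-TZVP//B3LYP-D3(BJ)/def2-SVP in the gas phase.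

Now hold the geometries fixed and change the method. Keeping the structures of the saddle point and of the minima on both sides as B3LYP-D3(BJ)/def2-SVP gave them, the barrier in electronic energy above the reactant at its lowest located minimum in the gas phase is 33.0 kcal/mol at B3LYP-D3(BJ)/def2-SVP, 31.4 kcal/mol at B3LYP-D3(BJ)/6-31G(d), 40.3 kcal/mol at M06-2X/6-31G(d), 34.9 kcal/mol at PBE0-D3(BJ)/def2-TZVP and 38.6 kcal/mol at ωB97M-V/def2-TZVP. Taking the geometry's own level as the reference, from B3LYP-D3(BJ)/def2-SVP to B3LYP-D3(BJ)/6-31G(d)//B3LYP-D3(BJ)/def2-SVP the barrier, counted from the reactant at its lowest located minimum, falls by 1.6 kcal/mol; both barriers are in electronic energy in the gas phase. Next, from B3LYP-D3(BJ)/def2-SVP to M06-2X/6-31G(d)//B3LYP-D3(BJ)/def2-SVP the barrier, counted from the reactant at its lowest located minimum, rises by 7.3 kcal/mol; both barriers are in electronic energy in the gas phase. Then, from B3LYP-D3(BJ)/def2-SVP to PBE0-D3(BJ)/def2-TZVP//B3LYP-D3(BJ)/def2-SVP the barrier, counted from the reactant at its lowest located minimum, rises by 1.9 kcal/mol; both barriers are in electronic energy in the gas phase.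

Where does the step lead? The step has a -8.2 kcal/mol reaction energy in electronic energy between the minima at the two ends of the path at B3LYP-D3(BJ)/def2-SVP in the gas phase. It has a -9.2 kcal/mol reaction energy in electronic energy between the minima at the two ends of the path at ωB97M-V/def2-TZVP//B3LYP-D3(BJ)/def2-SVP in the gas phase.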